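The azide `COC(=O)C[N:6]=[N+:3]=[N-:7]` has its reacting atoms in a row: N6 carries the methylene that leads on to the methyl ester, N3 stands in the middle, and N7 is the bare end of the chain. The ester carbon stands two bonds from N6. The alkene `C/[CH:9]=[CH:1]/CO` has two reacting carbons: C9 bears a methyl group and C1 bears a hydroxymethyl group, and the two substituents stand trans across the double bond. The oxygen of the hydroxymethyl group stands two bonds from C1.

Which bonds can these two molecules make? Two new bonds close a ring of five atoms, with N6 and N7 each taking one alkene carbon, and that leaves two ways of pairing the ends. On path 2, N6-C1 forms and N7-C9 forms: `COC(=O)C[N:6]=[N+:3]=[N-:7].C/[CH:9]=[CH:1]/CO>>COC(=O)C[N:6]1[N:3]=[N:7][C@@H:9](C)[C@@H:1]1CO`. On path 1, N6-C9 forms and N7-C1 forms: `COC(=O)C[N:6]=[N+:3]=[N-:7].C/[CH:9]=[CH:1]/CO>>COC(=O)C[N:6]1[N:3]=[N:7][C@H:1](CO)[C@H:9]1C`. On both paths N6-N3 drops to a single bond and C1-C9 drops to a single bond. The two products differ in the places of the substituents on the ring: the hydroxymethyl group sits next to N6 on path 2 and next to N7 on path 1.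

What would one expect from the structures alone? The forecaster reasoned that a methyl group is a somewhat better donor than a hydroxymethyl group, whose oxygen would pull inductively. The filled orbital of the alkene should then have its larger amplitude on C1, away from the methyl group. The forecaster thought that the electrophilic end N7 would prefer to bond to C1 and that N6 would close onto C9. That pairing would be path 1. The forecaster argued that the ester-bearing chain on N6 would sit better next to the methyl group on C9 than next to the hydroxymethyl group on C1. The forecaster expected that path 1 would have the lower barrier, and it guessed the size of the gap.

Unless the sentence names something else, read every energy as electronic energy at ωB97M-V/def2-TZVP on geometries from B3LYP-D3(BJ)/def2-SVP in the gas phase and every barrier as measured from the separated molecules. The blind forecast that path 1 would have the lower barrier does not hold: the barrier in electronic energy above the separated molecules at ωB97M-V/def2-TZVP//B3LYP-D3(BJ)/def2-SVP in the gas phase on path 2, 16.0 kcal/mol, is lower than that on path 1, 18.3 kcal/mol. On the size of the separation, the blind forecast of 1.2 kcal/mol for the gap by which path 1 would lie below the other, both barriers taken in electronic energy above the separated molecules at ωB97M-V/def2-TZVP//B3LYP-D3(BJ)/def2-SVP in the gas phase, came out 3.5 kcal/mol too large.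

What do the two transition states look like? At each of them the reacting atoms form a ring of five atoms. The structure on path 2 has lengths of 2.20 Å for N6-C1 and 2.16 Å for N7-C9 at the transition state of path 2. The structure on path 1 has lengths of 2.14 Å for N6-C9 and 2.18 Å for N7-C1 at the transition state of path 1.

How do the two paths stand against each other in energy? The barrier in electronic energy above the separated molecules at ωB97M-V/def2-TZVP//B3LYP-D3(BJ)/def2-SVP in the gas phase of path 1 lies 2.3 kcal/mol above that of path 2. In the calculation, path 2 is favoured over path 1, of the paths computed.

The next question concerns the forming bonds at the two transition states. Bond orders are Wiberg bond orders in the IAO basis, at B3LYP-D3(BJ)/def2-SVP. The mean share of their change in bond order that the two forming bonds have made at the transition state of path 2, 32%, and that at the transition state of path 1, 35%, are about the same. The transition state is early in both paths. The balance between the two forming bonds comes next: the synchronicity at the transition state of path 1, 0.97, is larger than that at the transition state of path 2, 0.91.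

What of the two ends of the paths? The rings are `COC(=O)CN1N=N[C@@H](C)[C@@H]1CO` and `COC(=O)CN1N=N[C@H](CO)[C@H]1C`. The reaction energy in electronic energy between the separate, relaxed molecules of the two sides at ωB97M-V/def2-TZVP//B3LYP-D3(BJ)/def2-SVP in the gas phase on path 2, -38.6 kcal/mol, is lower than that on path 1, -36.6 kcal/mol.

How high do the two barriers come out when the energies are taken from the geometry calculation itself? The barrier in electronic energy above the separated molecules at B3LYP-D3(BJ)/def2-SVP in the gas phase on path 2, 7.9 kcal/mol, is lower than that on path 1, 10.3 kcal/mol.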